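Let us start with what the forecaster had in front of it, and what it lacked. It saw the two structures, `CC(=O)O/C=C(/C)N` going to `CC(C)(N)[C@H]1OC1=O`, the list of bonds that change, and the method to be used. It saw no energy, no length, no bond order. We can put the labelled reaction on the board: `C/[C:3](N)=[CH:5]/O[C:8](=O)[CH3:1]>>C[C:3](N)([C@H:5]1O[C:8]1=O)[CH3:1]`.

Reading the drawing is free for all of us. C8 is the acyl carbon of the ester, and it carries the methyl carbon C1. C5 is the vinyl carbon attached to the ester oxygen, and C3 is its neighbour, bearing the amino group and a methyl group. In the product, C8-C5 is a new bond, so a three-membered ring of C5, the oxygen and C8 closes. C1-C8 breaks. C1-C3 forms, and C3 ends up with four substituents. C3-C5 drops to a single bond. The reacting atoms C1, C8, C5 and C3 make a ring of four atoms at the saddle point.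

Now the forecast. The forecaster reasoned that the methyl group would have to cross between two carbons that are not yet neighbours. It thought that no lone pair or pi system was well placed to carry the methyl across. The forecaster pictured the methyl group bonded in part to two carbons at once, while the acyl carbon would have to bend toward a small ring angle. From this it expected a costly migration. The forecaster argued that the amino group on C3 should ease the passage somewhat. The forecaster judged the product to be a high-energy species, so it expected a transition state close to the product. The ring should then be closed for the greater part, with C8-C5 still somewhat stretched. The methyl group was expected to be stretched away from C8 beyond bonding.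

We turn to the computed path, and we take the geometry of the saddle point before any energy. For the ring closure, the optimised structure has a C8-C5 distance of 1.46 Å at the transition state, to be set beside a C8-C5 distance of 1.45 Å at the product end of the path. On this ring bond, the blind forecast of 1.90 Å for C8-C5 at the transition state was 0.44 Å too long. The departing methyl group comes next: the path begins with a C1-C8 distance of 1.51 Å at the reactant end of the path, and the saddle point shows a C1-C8 distance of 1.99 Å at the transition state. The forecast of 2.10 Å for C1-C8 was 0.11 Å too long, which counts as a hit. The third contact appears as a C1-C3 distance of 2.35 Å.

Lengths tell us where the atoms stand; for how far the bonds have changed we need bond orders, and here charges are IAO charges and bond orders are Wiberg bond orders in the IAO basis, at B3LYP-D3(BJ)/def2-SVP. In these terms C8-C5 has covered 94% of the way to its product bond order at the transition state, while C1-C8 has covered 53% of the way to its product bond order and C1-C3 has covered 28% of the way to its product bond order. As for the sequence, along the path C1-C3 lags behind C8-C5, and along the path C1-C8 lags behind C8-C5. Over the whole set, the three forming and breaking bonds have made 59% of their change in bond order on average at the transition state. Where the saddle point sits on the path: the blind forecast that the transition state would be late does not hold: the saddle point is central.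

What remains on the board is the energy. A word on conventions: what follows is electronic energy at ωB97M-V/def2-TZVP on geometries from B3LYP-D3(BJ)/def2-SVP in the gas phase wherever nothing else is named, with each barrier counted from the minimum at the reactant end of the path. The two ends of the path are separated by a 16.7 kcal/mol reaction energy in electronic energy between the minima at the two ends of the path at ωB97M-V/def2-TZVP//B3LYP-D3(BJ)/def2-SVP in the gas phase. The climb to the saddle point comes out as a 92.5 kcal/mol barrier in electronic energy above the minimum at the reactant end of the path at ωB97M-V/def2-TZVP//B3LYP-D3(BJ)/def2-SVP in the gas phase. Against that number, the blind forecast of 58.0 kcal/mol for the barrier in electronic energy above the minimum at the reactant end of the path at ωB97M-V/def2-TZVP//B3LYP-D3(BJ)/def2-SVP in the gas phase was 34.5 kcal/mol too low.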